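Look at the board with me: `O=[C:2]1[CH:1]=[C:3](OC(F)(F)F)[C@H:7]1F>>O=[C:2]=[CH:1]/[C:3](OC(F)(F)F)=[CH:7]/F`. The forecaster's first thought on seeing these structures was that the fluorine on C7 would be the decisive group. Now read the left side atom by atom. You have a four-membered ring of C2, C1, C3 and C7, with the carbonyl oxygen on C2, the trifluoromethoxy group on C3 and the fluorine on C7. On the right that ring is gone: C2-C7 breaks, C2-C1 rises to a double bond, C3-C7 rises to a double bond, and C1-C3 drops to a single bond. As drawn, from left to right, this step is an electrocyclic ring opening of a cyclobutenone to a vinylketene.

What did the fluorine mean to the forecaster? It reasoned that the fluorine should rotate outward as the ring opens. It argued that the lone pairs of the fluorine would then avoid the occupied orbital developing in the opening ring. The forecaster concluded that this outward turn would bring the barrier somewhat below that of the parent cyclobutenone. And the group on C3? The forecaster judged its effect on the barrier to be slight, since it saw C3 as no reacting terminus. How would the transition state look? The forecaster pictured C2-C7 clearly stretched at that point. It expected the conrotation to be under way but incomplete, and it inferred a transition state about midway between reactant and product.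

Now turn to the calculation. How far apart do C2 and C7 move? The optimised structures have a C2-C7 distance of 1.57 Å at the reactant end of the path, then a C2-C7 distance of 2.11 Å at the transition state. The forecast of 2.12 Å for C2-C7 is 0.01 Å longer than the calculated value and counts as a hit.

Next, the energy. What follows is electronic energy at B3LYP-D3(BJ)/def2-TZVP on geometries from B3LYP-D3(BJ)/def2-SVP in the gas phase wherever nothing else is named, with each barrier counted from the minimum at the reactant end of the path. The structure at the top of the path has a single imaginary frequency of 477i cm-1. How high is that top? The calculation gives a barrier of 20.6 kcal/mol in electronic energy above the minimum at the reactant end of the path at B3LYP-D3(BJ)/def2-TZVP//B3LYP-D3(BJ)/def2-SVP in the gas phase. The blind forecast of 24.0 kcal/mol for the barrier in electronic energy above the minimum at the reactant end of the path at B3LYP-D3(BJ)/def2-TZVP//B3LYP-D3(BJ)/def2-SVP in the gas phase lies 3.4 kcal/mol over the calculated value. For the whole step you get a -1.1 kcal/mol reaction energy in electronic energy between the minima at the two ends of the path at B3LYP-D3(BJ)/def2-TZVP//B3LYP-D3(BJ)/def2-SVP in the gas phase. Along the path the bonds change in one stage.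

What happens to the electrons on the way up? By bond order is meant the Wiberg bond order in the IAO basis, by charge the IAO charge, at B3LYP-D3(BJ)/def2-SVP. For the charges, look at C2, where you find 0.36 e on C2 at the reactant end of the path, then 0.39 e on C2 at the transition state. The partner atom C7 carries 0.13 e on C7 at the reactant end of the path, then 0.05 e on C7 at the transition state.

Now ask how far the bonds have come. The bond that breaks shows a bond order of 0.39 for C2-C7. Beside it you find a bond order of 1.34 for C2-C1, a bond order of 1.28 for C3-C7 and a bond order of 1.35 for C1-C3. Put as progress, C2-C7 has made 58% of its change in bond order. The blind forecast that the transition state would be central holds: this is a central transition state. On the same geometries the more reliable ωB97M-V/def2-TZVP gives this step a barrier of 25.2 kcal/mol and a reaction energy of +2.7 kcal/mol. In electronic energy the step is therefore uphill, not downhill.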